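`O=[S@@:5]1[O:8][CH2:7][CH:1]=[CH:9][C@H:2]1C1CCC1`

A cyclobutyl group sits on C2, the ring carbon bonded to S5, and C2 keeps one hydrogen besides. Across the six-membered ring, C7 is a methylene end bonded to O8, with no group on it. S5 carries an oxygen outside the ring as well as O8 inside it, and C9 and C1 share the double bond of the ring.

What has to change? The step as drawn is `O=[S@@:5]1[O:8][CH2:7][CH:1]=[CH:9][C@H:2]1C1CCC1>>O=[S:5]=[O:8].C1CC(/[CH:2]=[CH:9]/[CH:1]=[CH2:7])C1`. As drawn, from left to right, this step is a retro-hetero-Diels-Alder loss of sulfur dioxide from a sultine to a diene. C2-S5 and C7-O8 break. C2-C9 and C1-C7 each rise to a double bond, O8-S5 rises to a double bond, and C9-C1 drops to a single bond. The charges are IAO charges and the bond orders are of Wiberg's kind, in the IAO basis, at B3LYP-D3(BJ)/def2-SVP.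

Which of the two breaking bonds should run further at the saddle point? The forecaster reasoned that the carbon-sulfur bond is the longer and weaker one. It reasoned that the cyclobutyl group would stabilize developing electron deficiency or radical character at C2. The forecaster expected the carbon-oxygen bond at C7 to trail because it is shorter, stronger and unsubstituted. It concluded that C2-S5 would be the bond further along. The forecaster pictured each bond stretched from its normal single-bond value at the saddle point. The forecaster expected the barrier to be eased by the full conjugation of the product diene and by the substitution at C2. It also reasoned that the carbon-oxygen bond is weaker than a second carbon-sulfur bond would be, which as a general rule is mistaken: a carbon-oxygen single bond is normally the stronger of the two.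

How long are these bonds along the path? The optimised reactant has C2-S5 at 1.87 Å at the reactant end of the path and C7-O8 at 1.43 Å. The saddle point shows lengths of 2.39 Å for C2-S5 and 1.92 Å for C7-O8 at the transition state. The forecast of 2.45 Å for C2-S5 came out 0.06 Å too long, which counts as a hit. At the oxygen end, the forecast of 2.05 Å for C7-O8 came out 0.13 Å too long, which counts as a hit.

What do the two breaking bonds look like in terms of bond order? Side by side, the bond order of C2-S5 at the transition state, 0.37, is smaller than that of C7-O8, 0.44. C2-S5 has covered 58% of the way to its product bond order at the transition state, and C7-O8 has covered 54% of the way to its product bond order. On their relative progress, the blind forecast that C2-S5 would be further along than C7-O8 at the transition state does not hold: at the transition state, C2-S5 and C7-O8 are about equally far along.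

What of the carbon framework that becomes the diene? The saddle point has C2-C9 with a bond order of 1.40 at the transition state and C1-C7 with a bond order of 1.38, beside C9-C1 with a bond order of 1.45. The sulfur fragment has O8-S5 with a bond order of 1.11.

Where between reactant and product does this place the saddle point? The two breaking bonds have made 56% of their change in bond order on average. This is a central transition state, and the path runs in one stage.

How high is the climb, and where does the step end? The level is ωB97X-D/def2-TZVP//B3LYP-D3(BJ)/def2-SVP in the gas phase and the energies are given in electronic energy, unless something else is named; a barrier is counted from the minimum at the reactant end of the path. The calculation gives a barrier in electronic energy above the minimum at the reactant end of the path at ωB97X-D/def2-TZVP//B3LYP-D3(BJ)/def2-SVP in the gas phase that comes to 24.9 kcal/mol. The blind forecast of 23.0 kcal/mol for the barrier in electronic energy above the minimum at the reactant end of the path at ωB97X-D/def2-TZVP//B3LYP-D3(BJ)/def2-SVP in the gas phase came out 1.9 kcal/mol too low, which counts as a hit. The path closes with a reaction energy of 3.2 kcal/mol in electronic energy between the minima at the two ends of the path at ωB97X-D/def2-TZVP//B3LYP-D3(BJ)/def2-SVP in the gas phase.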